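The forecaster had the drawn structures in front of it, with the list of bonds that change, the level and the medium, and it saw no number of the calculation. What it could not see was how the atoms would sit at the transition state, or what the step would cost.

The step as drawn is `[H]/N=[C:6](/[N:3](C)[C:2](C)=O)[CH:5](C)C>>C[C:2](=O)[CH:5](C)C.C[N:3]=[C:6]=N`. On the left, N3 carries a methyl group, the acetyl carbon C2 and the amidine carbon C6. C6 also carries the imine nitrogen with its hydrogen, and the isopropyl carbon C5. On the right stand a ketone, in which C2 is joined to C5, and a carbodiimide, in which C6 sits between N3 and the other nitrogen. So C5-C6 breaks, N3-C2 breaks and C5-C2 forms, while N3-C6 rises to a double bond. The reacting atoms C5, C6, N3 and C2 form a ring of four atoms at the transition state.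

The forecaster reasoned that C5 would have to bridge C2 and C6 in a nearly square arrangement with poor overlap. It thought the isopropyl carbon would bring no stabilizing help, and it judged that the carbon-carbon cleavage would carry the cost. From this cost the forecaster inferred one figure for the barrier. The forecaster reasoned that conjugation in the amide and amidine would be traded for a ketone and a carbodiimide, and it concluded that the transition state should be central. It expected C5-C6 to be stretched, and it expected the shorter and polar N3-C2 bond to be stretched less.

Start with the cost of the step. On the energy scale, what follows is electronic energy at ωB97M-V/def2-TZVP on geometries from B3LYP-D3(BJ)/def2-SVP in the gas phase wherever nothing else is named, with each barrier counted from the minimum at the reactant end of the path. The calculation puts the step at a 92.7 kcal/mol barrier in electronic energy above the minimum at the reactant end of the path at ωB97M-V/def2-TZVP//B3LYP-D3(BJ)/def2-SVP in the gas phase. The blind forecast of 50.0 kcal/mol for the barrier in electronic energy above the minimum at the reactant end of the path at ωB97M-V/def2-TZVP//B3LYP-D3(BJ)/def2-SVP in the gas phase was 42.7 kcal/mol too low. The balance of the step is a 21.7 kcal/mol reaction energy in electronic energy between the minima at the two ends of the path at ωB97M-V/def2-TZVP//B3LYP-D3(BJ)/def2-SVP in the gas phase.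

Now the bonds at the saddle point, taken one by one. The carbon-carbon bond to the amidine carbon starts from C5-C6 at 1.53 Å at the reactant end of the path, and the optimised saddle point has C5-C6 at 2.36 Å at the transition state. The forecast of 2.10 Å for C5-C6 was 0.26 Å too short. Then the amide link: the reactant has N3-C2 at 1.39 Å at the reactant end of the path, and the saddle point has N3-C2 at 1.57 Å at the transition state. The forecast of 1.75 Å for N3-C2 was 0.18 Å too long. The new carbon-carbon bond shows C5-C2 at 2.03 Å, and the ketone has C5-C2 at 1.53 Å at the product end of the path. Side by side at the saddle point, C5-C6 at the transition state, 2.36 Å, is longer than C5-C2, 2.03 Å.

Lengths alone leave open how much bonding remains. For that, the bond orders are of Wiberg's kind, in the IAO basis and the charges are IAO charges, at B3LYP-D3(BJ)/def2-SVP. The three bonds that form or break carry a bond order of 0.47 for C5-C2 at the transition state, a bond order of 0.20 for C5-C6 and a bond order of 0.70 for N3-C2. The link between N3 and C6 shows a bond order of 1.52 for N3-C6.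

The carbons of the breaking bond are worth a look too. The calculation sets a charge of -0.11 e on C5 at the reactant end of the path beside a charge of -0.23 e on C5 at the transition state. For the amidine carbon the pair is a charge of 0.25 e on C6 at the reactant end of the path and a charge of 0.36 e on C6 at the transition state.

How far has each bond come? C5-C6 has covered 79% of the way to its product bond order. C5-C2 has covered 49% of the way to its product bond order, and N3-C2 has covered 38% of the way to its product bond order. C5-C6 is further along than C5-C2 at the transition state, and at the transition state, C5-C6 is further along than N3-C2. The step has a synchronicity of 0.79 at the transition state. The three forming and breaking bonds have made 55% of their change in bond order on average at the transition state. As to where the saddle point lies along the path, the blind forecast that the transition state would be central holds: the transition state is central.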